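Start with what is drawn: `O=S(=O)(c1ccccc1)[N:5]=[N+:2]=[N-:9].N#CC[CH:8]=[CH2:6]>>N#CC[C@@H:8]1[N:9]=[N:2][N:5](S(=O)(=O)c2ccccc2)[CH2:6]1`. In the azide, N5 carries the phenylsulfonyl group, N2 stands in the middle with a formal positive charge, and N9 is the terminal nitrogen with a formal negative charge. In the alkene, C8 carries the cyanomethyl group and C6 is a bare methylene end. Two bonds form, N5-C6 and N9-C8, and the product holds a five-membered ring of three nitrogens and two carbons. N5-N2 drops to a single bond, and C6-C8 drops to a single bond. As drawn, from left to right, this step is a 1,3-dipolar cycloaddition of an azide to an alkene.

How high does the path climb between these two ends? And which height does the word barrier mean, when one saddle point can carry several correct numbers? Any answer has to state its terms: what follows is electronic energy at ωB97M-V/def2-TZVP on geometries from B3LYP-D3(BJ)/def2-SVP in the gas phase wherever nothing else is named, with each barrier counted from the separated molecules. On those terms the calculation finds an 18.3 kcal/mol barrier in electronic energy above the separated molecules at ωB97M-V/def2-TZVP//B3LYP-D3(BJ)/def2-SVP in the gas phase.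

Is a bare electronic energy enough? It describes atoms at rest. Zero-point energy is the vibrational energy that a molecule keeps even in its lowest state. Including it, the step has a 19.4 kcal/mol barrier in electronic energy with zero-point energy above the separated molecules at ωB97M-V/def2-TZVP//B3LYP-D3(BJ)/def2-SVP in the gas phase. The same term can be checked a second way: going from electronic energy to electronic energy with zero-point energy at B3LYP-D3(BJ)/def2-SVP in the gas phase raises the barrier, counted from the separated molecules, by 1.1 kcal/mol.

What about enthalpy? The step shows an 18.8 kcal/mol barrier in enthalpy above the separated molecules at ωB97M-V/def2-TZVP//B3LYP-D3(BJ)/def2-SVP in the gas phase. Going from electronic energy to enthalpy at B3LYP-D3(BJ)/def2-SVP in the gas phase moves the barrier, counted from the separated molecules, by 0.5 kcal/mol, which counts as about the same.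

That leaves free energy, and here a sceptic needs two further answers: which treatment of the low modes, and which standard state? Take the harmonic treatment first, where the saddle point stands at a 32.6 kcal/mol barrier in free energy (harmonic, 1 atm) above the separated molecules at ωB97M-V/def2-TZVP//B3LYP-D3(BJ)/def2-SVP in the gas phase. Going from electronic energy to free energy (harmonic, 1 atm) at B3LYP-D3(BJ)/def2-SVP in the gas phase raises the barrier, counted from the separated molecules, by 14.3 kcal/mol. Swap the treatment of the low modes, and the step has a 33.5 kcal/mol barrier in free energy (low modes after Grimme, 1 atm) above the separated molecules at ωB97M-V/def2-TZVP//B3LYP-D3(BJ)/def2-SVP in the gas phase. Return to the harmonic treatment and change the standard state, and the calculation arrives at a 30.7 kcal/mol barrier in free energy (harmonic, 1 M) above the separated molecules at ωB97M-V/def2-TZVP//B3LYP-D3(BJ)/def2-SVP in the gas phase. Make both changes, and the step has a 31.6 kcal/mol barrier in free energy (low modes after Grimme, 1 M) above the separated molecules at ωB97M-V/def2-TZVP//B3LYP-D3(BJ)/def2-SVP in the gas phase.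

Each of these belongs to one saddle point; only the bookkeeping differs. Where does the step lead once that point is passed? The path ends with a reaction energy of -24.6 kcal/mol in electronic energy between the minima at the two ends of the path at ωB97M-V/def2-TZVP//B3LYP-D3(BJ)/def2-SVP in the gas phase. It also shows a reaction energy of -19.9 kcal/mol in electronic energy between the minima at the two ends of the path at B3LYP-D3(BJ)/def2-SVP in the gas phase.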